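I open with the bonds in `C/[N+:2]([O-:6])=[CH:8]/c1cccc(C#N)c1.c1coc([C:7]#[CH:9])n1>>C[N:2]1[O:6][CH:9]=[C:7](c2ncco2)[C@@H:8]1c1cccc(C#N)c1`. C8-C7 has to form, and O6-C9 has to form. Nothing is cut outright. C8-N2 drops to a single bond. C7-C9 starts triple and ends double. As drawn, from left to right, this step is a 1,3-dipolar cycloaddition of a nitrone to an alkyne.

Now I read the partners. C8 carries the cyanophenyl ring and is bonded to N2. N2 carries the methyl group and O6. C7 carries the oxazole ring, and C9 is the terminal alkyne carbon with its hydrogen. So C8 bonds to the substituted end of the alkyne, and O6 bonds to the bare end. The product closes a ring of five atoms: N2, O6, C9, C7, C8. At the saddle point the reacting atoms form a ring of five atoms.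

I need an energy now. Unless something else is named, an energy here is an electronic energy at B3LYP-D3(BJ)/def2-SVP in the gas phase and a barrier is counted from the separated molecules. The saddle point and the minima on both sides were optimised at B3LYP-D3(BJ)/def2-SVP. Every other level is a single point on those geometries. What does each of those levels do to the barrier? What barrier stands at each one? And how much energy separates the two sides?

I go through the levels name by name. Taking the first name on my list, with B3LYP-D3(BJ)/def2-SVP as the reference, B3LYP/6-31G(d)//B3LYP-D3(BJ)/def2-SVP gives a barrier, counted from the separated molecules, that is 9.2 kcal/mol higher, in electronic energy in the gas phase. Staying with that basis set, with B3LYP-D3(BJ)/def2-SVP as the reference, M06-2X/6-31G(d)//B3LYP-D3(BJ)/def2-SVP gives a barrier, counted from the separated molecules, that is 1.3 kcal/mol higher, in electronic energy in the gas phase. Turning to the next name, with B3LYP-D3(BJ)/def2-SVP as the reference, PBE0-D3(BJ)/def2-SVP//B3LYP-D3(BJ)/def2-SVP gives a barrier, counted from the separated molecules, that is 1.5 kcal/mol lower, in electronic energy in the gas phase. Keeping that name and changing the basis set, with B3LYP-D3(BJ)/def2-SVP as the reference, PBE0-D3(BJ)/def2-TZVP//B3LYP-D3(BJ)/def2-SVP gives a barrier, counted from the separated molecules, that is 3.3 kcal/mol higher, in electronic energy in the gas phase. Keeping that basis set and changing the name, with B3LYP-D3(BJ)/def2-SVP as the reference, ωB97X-D/def2-TZVP//B3LYP-D3(BJ)/def2-SVP gives a barrier, counted from the separated molecules, that is 7.5 kcal/mol higher, in electronic energy in the gas phase.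

Now I write out the barriers themselves in that same order, with the geometry's own level at the head. One set of structures, the saddle point and the minima on both sides as optimised at B3LYP-D3(BJ)/def2-SVP, gives a barrier in electronic energy above the separated molecules in the gas phase of 4.4 kcal/mol at B3LYP-D3(BJ)/def2-SVP, 13.6 kcal/mol at B3LYP/6-31G(d), 5.7 kcal/mol at M06-2X/6-31G(d), 2.9 kcal/mol at PBE0-D3(BJ)/def2-SVP, 7.7 kcal/mol at PBE0-D3(BJ)/def2-TZVP and 11.9 kcal/mol at ωB97X-D/def2-TZVP.

That leaves the two ends of the path, the separate reactants and the product with its new ring. I begin with a reaction energy of -52.0 kcal/mol between the separate, relaxed molecules of the two sides, in electronic energy at B3LYP-D3(BJ)/def2-SVP in the gas phase. Next on my list stands a reaction energy of -44.9 kcal/mol between the separate, relaxed molecules of the two sides, in electronic energy at B3LYP/6-31G(d)//B3LYP-D3(BJ)/def2-SVP in the gas phase. Then I write down a reaction energy of -58.3 kcal/mol between the separate, relaxed molecules of the two sides, in electronic energy at M06-2X/6-31G(d)//B3LYP-D3(BJ)/def2-SVP in the gas phase. The next name brings a reaction energy of -59.8 kcal/mol between the separate, relaxed molecules of the two sides, in electronic energy at PBE0-D3(BJ)/def2-SVP//B3LYP-D3(BJ)/def2-SVP in the gas phase. Its partner on the other basis set brings a reaction energy of -53.8 kcal/mol between the separate, relaxed molecules of the two sides, in electronic energy at PBE0-D3(BJ)/def2-TZVP//B3LYP-D3(BJ)/def2-SVP in the gas phase. I close the list with a reaction energy of -51.5 kcal/mol between the separate, relaxed molecules of the two sides, in electronic energy at ωB97X-D/def2-TZVP//B3LYP-D3(BJ)/def2-SVP in the gas phase.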